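Student: In `C[C:9](O[C:6](C)(O)[CH:5](C)[OH:1])=[O:4]>>C[C:9]1([OH:4])O[C:6]1(C)O.C[CH:5]=[O:1]`, which bonds have to be made and broken, and how high is the barrier of this step?

Tutor: The bonds to be made are C6-C9 and O4-H1, and the bonds to be broken are C6-C5 and O1-H1. The bonds that change in this step: a carbon-carbon bond forms, a hydrogen-oxygen bond forms, a carbon-carbon bond breaks, a hydrogen-oxygen bond breaks, a carbon-oxygen single bond becomes a double bond and a carbon-oxygen double bond becomes a single bond; the members of its class, steps that start from one molecule, drawn from two public data sets and recomputed here, share this pattern. In the steps of one class the same bonds change and the same ones share an atom; the members have at most 10 non-hydrogen atoms.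

The reactant is one molecule, an acetate ester. Its carbonyl carbon C9 bears a methyl group, the carbonyl oxygen O4 and the ester oxygen. That ester oxygen links C9 to C6, a carbon that also bears a methyl group, a hydroxyl group and C5. C5 bears a methyl group, one hydrogen and the hydroxyl oxygen O1, and O1 carries H1. In the reactant, C9 and C6 are linked through the ester oxygen alone, and C5 is the carbon neighbour of C6 that the new bond C6-C9 replaces. H1, bonded to O1 in the reactant, is bonded to O4 in the products. In the same step C5-O1 rises to a double bond and C9-O4 drops to a single bond. At the saddle point the reacting atoms form a ring of six atoms: C9, O4, H1, O1, C5 and C6.

The products are two molecules. C5 and O1 form acetaldehyde, with C5 now the aldehyde carbon. The other product is new in its three-membered ring of C6, C9 and the former ester oxygen, and in the hydroxyl group that O4 and H1 now make on C9.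

The two barriers are taken from the minimum at the reactant end of the path; one level serves throughout, B3LYP-D3(BJ)/def2-SVP in the gas phase, for geometries and harmonic frequencies too; in this class one molecule passes through the saddle point. Vibrations keep half a quantum each even at absolute zero: the zero-point energy; its change on the way to the saddle point goes into the barrier. The electronic barrier of this step, 71.6 kcal/mol, becomes 67.0 kcal/mol with zero-point energy: the correction amounts to -4.6 kcal/mol. The class is counted over 162 steps: their median correction is -3.3 kcal/mol, and four in five of them fall between -4.6 kcal/mol and -2.2 kcal/mol; the step told here lies at the lower end of that range. The rule to carry over: electronic barrier less 3.3 kcal/mol gives the barrier with zero-point energy, within 1.3 kcal/mol for at least four in five counted steps. The rule's answer for this step is 68.3 kcal/mol, the calculated barrier 67.0 kcal/mol; they part by 1.3 kcal/mol: inside the margin.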